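`C[C:8](N)([C:3]#N)[C:5](N)=[O:4]`

Notes to self on the cyano shift. The ring where everything happens at the saddle point has four atoms: C8, C3, O4 and C5. C8 is the quaternary carbon of `C[C:8](N)([C:3]#N)[C:5](N)=[O:4]`; it carries a methyl group, an amino group, the cyano carbon C3 and the amide carbon C5. O4 is the carbonyl oxygen on C5. Going round: C8 is bonded to C3 and to C5, C5 is bonded to O4, and the gap between O4 and C3 is what has to close.

Bookkeeping from the drawn structures. C8-C3 breaks, so the cyano group leaves the quaternary carbon. C3-O4 forms, which puts the cyano group on oxygen. C8-C5 rises to a double bond. C5-O4 drops to a single bond. The outcome is `C/[C:8](N)=[C:5](/N)[O:4][C:3]#N`, where an amino group sits on each alkene carbon and O4 links C5 to the cyano carbon. Whole thing in one line: `C[C:8](N)([C:3]#N)[C:5](N)=[O:4]>>C/[C:8](N)=[C:5](/N)[O:4][C:3]#N`.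

The saddle point and the minima on both sides were optimised at B3LYP-D3(BJ)/def2-SVP in the gas phase. Every other level below is a single point on those structures. Questions I want answered for later: how high is the climb to this four-atom ring, where does the product end sit relative to the start, and what does each of the other levels make of the same climb?

Convention for these notes: energies are given in electronic energy at B3LYP-D3(BJ)/def2-SVP in the gas phase, unless something else is named, and a barrier is counted from the minimum at the reactant end of the path.

At the geometry's own level the calculation finds a barrier in electronic energy above the minimum at the reactant end of the path at B3LYP-D3(BJ)/def2-SVP in the gas phase that comes to 81.0 kcal/mol. For the two ends of the path, it returns a reaction energy of 35.9 kcal/mol in electronic energy between the minima at the two ends of the path at B3LYP-D3(BJ)/def2-SVP in the gas phase.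

Now the same name with the dispersion term left off. Here the step has a barrier in electronic energy above the minimum at the reactant end of the path at B3LYP/def2-SVP//B3LYP-D3(BJ)/def2-SVP in the gas phase that comes to 80.1 kcal/mol. As for the shift, going from B3LYP-D3(BJ)/def2-SVP to B3LYP/def2-SVP//B3LYP-D3(BJ)/def2-SVP, in electronic energy in the gas phase, moves the barrier, counted from the minimum at the reactant end of the path, by 0.9 kcal/mol, which counts as about the same. The two ends come with a reaction energy of 34.4 kcal/mol in electronic energy between the minima at the two ends of the path at B3LYP/def2-SVP//B3LYP-D3(BJ)/def2-SVP in the gas phase.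

Next, the two levels with the triple-zeta basis set, one at a time. One of them yields a barrier in electronic energy above the minimum at the reactant end of the path at M06-2X/def2-TZVP//B3LYP-D3(BJ)/def2-SVP in the gas phase that comes to 82.8 kcal/mol. Against the starting level, going from B3LYP-D3(BJ)/def2-SVP to M06-2X/def2-TZVP//B3LYP-D3(BJ)/def2-SVP, in electronic energy in the gas phase, raises the barrier, counted from the minimum at the reactant end of the path, by 1.8 kcal/mol. Its value for the ends of the path is a reaction energy of 35.2 kcal/mol in electronic energy between the minima at the two ends of the path at M06-2X/def2-TZVP//B3LYP-D3(BJ)/def2-SVP in the gas phase.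

The other one assigns the step a barrier in electronic energy above the minimum at the reactant end of the path at ωB97M-V/def2-TZVP//B3LYP-D3(BJ)/def2-SVP in the gas phase that comes to 82.8 kcal/mol. For the ends I have a reaction energy of 38.3 kcal/mol in electronic energy between the minima at the two ends of the path at ωB97M-V/def2-TZVP//B3LYP-D3(BJ)/def2-SVP in the gas phase. And for the shift, going from B3LYP-D3(BJ)/def2-SVP to ωB97M-V/def2-TZVP//B3LYP-D3(BJ)/def2-SVP, in electronic energy in the gas phase, raises the barrier, counted from the minimum at the reactant end of the path, by 1.8 kcal/mol.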